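In `COC[CH-:1][S@+:9](C)[C:5](C)(C)[CH3:6]>>COC[CH2:1][S:9]C.C[C:5](C)=[CH2:6]`, a methoxymethyl group sits on the carbanion carbon C1, and a tert-butyl group sits on the sulfonium sulfur S9, joined to it through C5.

The step drawn here, read from left to right, is an alpha',beta elimination of a free sulfonium ylide over five centres, the ylide carbon taking the beta hydrogen, giving an alkene and a sulfide.

What else do you find on those two atoms? C1 bears one hydrogen and the formal negative charge; S9 bears a methyl group and the formal positive charge, and it is a stereocentre as drawn. Where is the hydrogen that reacts? It is H6, on C6, one of the three methyl carbons of the tert-butyl group, and C6 is bonded to C5. Which bonds change? C6-H6 breaks, H6-C1 forms, and C5-S9 breaks, while C6-C5 rises to a double bond. What do you have on the right? You have two neutral molecules: the sulfide `COC[CH2:1][S:9]C`, in which C1 now bears two hydrogens, and the alkene `[CH2:6]=[C:5](C)C`, in which C5 bears two methyl groups and C6 is a methylene end.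

Gas phase, electronic energies, barriers from the reactant at its lowest located minimum; the geometries come from B3LYP-D3(BJ)/def2-SVP.

This step's barrier reads 13.8 kcal/mol at B3LYP-D3(BJ)/def2-SVP and 16.6 kcal/mol at B3LYP-D3(BJ)/def2-TZVP, a move by +2.8 kcal/mol.

For that change the class's median is +3.5 kcal/mol over 62 steps computed alike; eight of ten lie between +3.1 kcal/mol and +4.0 kcal/mol; this step lies under the lower end of that span.

The B3LYP-D3(BJ)/def2-TZVP barrier of a next step computed alike is estimated from its B3LYP-D3(BJ)/def2-SVP barrier by adding the class's median, and 0.5 kcal/mol is the allowance: among the steps counted the allowance covered eight of ten or more.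

Taken as it is, this step's barrier at B3LYP-D3(BJ)/def2-SVP misses the one at B3LYP-D3(BJ)/def2-TZVP by 2.8 kcal/mol; once the median is added the distance is 0.7 kcal/mol (the sum: 17.3 kcal/mol): outside the allowance.

This step is one of the 62 steps counted.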